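Look first at the two quinones as drawn. In `CC(=O)[C:5]1=[CH:7]C(=O)C=CC1=O`, ring carbon C5 bears an acetyl group; in `O=C1C=CC(=O)[C:5](Cl)=[CH:7]1`, it bears a chlorine atom. Its neighbour C7 bears a hydrogen in both, and each of the two carbons is flanked by a ring carbonyl. The partner in both members is the nitrile oxide `[O-:8][N+:2]#[C:4]Br`, with bromine on C4 and O8 at the far end.

What has to happen? C4-C7 forms, O8-C5 forms, C4-N2 drops to a double bond, and C7-C5 drops to a single bond. At the transition state the reacting atoms form a ring of five atoms. Where does the change sit, then? On C5, an atom that gains a bond.

What would you predict from these drawings alone? The forecaster reasoned that the carbon end of the dipole would attack C7 and leave negative charge building at C5. It expected the acetyl group to spread that charge over two carbonyl groups. It expected chlorine to offer only an inductive pull. The forecaster judged that oxygen landing on the acetyl-bearing carbon would carry a penalty, and it judged that penalty to be the smaller term. The forecaster concluded that the acetyl member would have the lower barrier, and it guessed a value for the gap.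

Energies are given in electronic energy at ωB97M-V/def2-TZVP//B3LYP-D3(BJ)/def2-SVP in the gas phase, unless something else is named, and a barrier is counted from the separated molecules. The blind forecast that the acetyl member would have the lower barrier holds: the barrier in electronic energy above the separated molecules at ωB97M-V/def2-TZVP//B3LYP-D3(BJ)/def2-SVP in the gas phase for the chloro member, 8.0 kcal/mol, is higher than that for the acetyl member, 3.3 kcal/mol. And the size of the gap: the blind forecast of 2.0 kcal/mol for the gap by which the acetyl member would lie below the other, both barriers taken in electronic energy above the separated molecules at ωB97M-V/def2-TZVP//B3LYP-D3(BJ)/def2-SVP in the gas phase, came out 2.7 kcal/mol too small.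

What does the swap on C5 do to the barrier, going from the chloro member to the acetyl member? The barrier in electronic energy above the separated molecules at ωB97M-V/def2-TZVP//B3LYP-D3(BJ)/def2-SVP in the gas phase of the acetyl member lies 4.7 kcal/mol below that of the chloro member.

Now you open up each transition state. Ask about O8-C5 at the carbon you changed, then about C4-C7 next door. By bond order is meant the Wiberg bond order in the IAO basis, at B3LYP-D3(BJ)/def2-SVP. Setting the two saddle points side by side, the two members are about the same in the C4-C7 distance, the O8-C5 distance, the mean share of their change in bond order that the two forming bonds have made and the synchronicity, all at the transition state. And their place along the path? There, the transition state is early in both members.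

Where does each step end? The reaction energy in electronic energy between the separate, relaxed molecules of the two sides at ωB97M-V/def2-TZVP//B3LYP-D3(BJ)/def2-SVP in the gas phase for the chloro member, -48.6 kcal/mol, is higher than that for the acetyl member, -50.8 kcal/mol.

Finally, put this beside the barriers you have already seen: the barrier in electronic energy above the separated molecules at B3LYP-D3(BJ)/def2-SVP in the gas phase for the chloro member, 2.9 kcal/mol, is higher than that for the acetyl member, -1.9 kcal/mol.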